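The forecaster could see the two drawn reactants, carbon monoxide `[C-:4]#[O+:5]` and the unsaturated alcohol `C[C:6](=[CH2:9])[CH:7](C)[CH2:8]O`, the single product `C/[C:6]([CH2:9][C:4](=[O:5])[CH2:8]O)=[CH:7]/C`, and the list of bonds that change. It could not see a geometry, an energy or a bond order of the calculation.

The drawings themselves say this. C4, the carbon of carbon monoxide, is bonded only to O5 in the reactant; in the product it is a ketone carbon between C9 and C8. So C9-C4 forms and C8-C4 forms. C8, the carbon that bears the hydroxyl group, is attached to C7 in the reactant, and C8-C7 breaks. C9-C6 drops to a single bond, and C6-C7 rises to a double bond. The reacting atoms C4, C9, C6, C7 and C8 make a ring of five atoms at the transition state.

The forecaster reasoned that C4 carries the lone pair and would make contact with C9 before anything else, because it judged C9 to be the exposed terminal carbon of the double bond. It expected C9-C4 to be rather advanced at the transition state, and it expected C8-C4 to be long there. The forecaster thought the saturated bond from C8 to C7 would be slow to loosen. With that bond partly stretched and both new bonds partly made, it expected a central transition state. On the barrier, the forecaster argued that a saturated carbon-carbon bond would have to break with no charge separation and no catalyst to help, and that carbon monoxide would have to trade its triple bond for a carbonyl; it therefore expected a high barrier. It also expected the product to lie below the reactants.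

Now the calculated saddle point. Its geometry shows C8-C4 at 2.36 Å and C9-C4 at 2.24 Å and C8-C7 at 2.51 Å at the transition state. For what comes next, by bond order is meant the Wiberg bond order in the IAO basis, by charge the IAO charge, at B3LYP-D3(BJ)/def2-SVP on the data set's geometries. On the two new bonds to C4: the bond order of C8-C4 at the transition state, 0.30, and that of C9-C4, 0.30, are about the same. On the bond that breaks: C8-C7 has made 67% of its change in bond order at the transition state, and at the transition state, C8-C7 is further along than C9-C4. The forecaster's guess that C8-C7 would be slow to loosen does not hold. Over all three, on average the three forming and breaking bonds stand at 43% of their change in bond order at the transition state. The allyl part of the ring shows C6-C7 with a bond order of 1.44 and C9-C6 with a bond order of 1.41.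

The question of height needs a convention: energies are given in electronic energy at B3LYP-D3/TZVP in the gas phase, unless something else is named, and a barrier is counted from the separate reactants, each as the data set optimised it on its own. The energies are the RGD1 data set's own, at B3LYP-D3/TZVP; the set assigned the saddle point to this reaction with a trained classifier and reports no path followed from it at a DFT level; bond orders and charges are ours, at B3LYP-D3(BJ)/def2-SVP on the data set's geometries. The calculation gives a barrier of 70.7 kcal/mol in electronic energy at B3LYP-D3/TZVP in the gas phase (above the separate reactants, each as the data set optimised it on its own). Between the two sides it gives a -11.7 kcal/mol reaction energy in electronic energy at B3LYP-D3/TZVP in the gas phase (between the molecules of the two sides, each as the data set optimised it on its own). For the way back it gives an 82.4 kcal/mol reverse barrier in electronic energy at B3LYP-D3/TZVP in the gas phase (above the product as the data set optimised it on its own).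

That leaves the verdicts, item by item. On the bond from the hydroxymethyl carbon to C4: the blind forecast of 2.30 Å for C8-C4 at the transition state is 0.06 Å shorter than the calculated value and counts as a hit. On the bond from the methylene carbon to C4: the forecast of 2.02 Å for C9-C4 is 0.22 Å shorter than the calculated value. On the position of the saddle point: the blind forecast that the transition state would be central holds: this is a central transition state. On the height: the blind forecast of 45.0 kcal/mol for the barrier in electronic energy at B3LYP-D3/TZVP in the gas phase (above the separate reactants, each as the data set optimised it on its own) lies 25.7 kcal/mol under the calculated value.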